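`C[N:9]1[C:4](=[O:3])[C:7](=O)[C:5](Cl)=[C:1]1Cl`

What can the drawing alone tell us? The carbon C4 carries the oxygen O3 and stands in a five-membered ring between two neighbours: the nitrogen N9, which bears a methyl group, and C7, a ketone carbon. Further round the ring, C5 and C1 each bear a chlorine and share a double bond, and C1 is bonded to N9. What has to change? Written out, the step runs `C[N:9]1[C:4](=[O:3])[C:7](=O)[C:5](Cl)=[C:1]1Cl>>C/[N:9]=[C:1](\Cl)[C:5](Cl)=[C:7]=O.[C-:4]#[O+:3]`. N9-C4 and C4-C7 both break in the drawing, so C4 departs with O3. In the open chain, N9-C1 rises to a double bond, C7-C5 rises to a double bond and C5-C1 drops to a single bond, while in the departing fragment C4-O3 rises to a triple bond. The step drawn here, read from left to right, is a loss of carbon monoxide from a pyrrole-2,3-dione to an imidoylketene.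

How much would that cost, judged from the structures alone? The forecaster reasoned that two sigma bonds would have to break in one motion. It pictured the departing carbon pivoting away while the chain flattened into a cumulene. Where would the step end? The forecaster thought that the amide conjugation of the reactant should weigh against reaction. It expected the ketene to be a comparatively high-energy group. It reasoned that parting two adjacent carbonyl dipoles would help a little. The forecaster concluded that the products would lie above the reactant.

Before any height can be named, the terms of the count must be fixed: here the level is ωB97M-V/def2-TZVP//B3LYP-D3(BJ)/def2-SVP in the gas phase, energies are told in electronic energy and a barrier is measured from the reactant at its lowest located minimum, save where something else is named. How high, then, is the saddle point? The calculation finds a barrier of 42.4 kcal/mol above the reactant at its lowest located minimum, in electronic energy at ωB97M-V/def2-TZVP//B3LYP-D3(BJ)/def2-SVP in the gas phase. The blind forecast of 44.0 kcal/mol for the barrier in electronic energy above the reactant at its lowest located minimum at ωB97M-V/def2-TZVP//B3LYP-D3(BJ)/def2-SVP in the gas phase turned out 1.6 kcal/mol too high, which counts as a hit.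

Does that height depend on where the count starts? The path has a minimum at its reactant end, and that is a starting point of its own. Starting there, the count arrives at a barrier of 42.4 kcal/mol above the minimum at the reactant end of the path, in electronic energy at ωB97M-V/def2-TZVP//B3LYP-D3(BJ)/def2-SVP in the gas phase.

Does it depend on the method? To test that, the geometries stay fixed and only the energy evaluation changes. The barrier in electronic energy above the reactant at its lowest located minimum in the gas phase, always with the saddle point and the minima on both sides as optimised at B3LYP-D3(BJ)/def2-SVP, comes to 43.5 kcal/mol at B3LYP-D3(BJ)/def2-SVP, 44.2 kcal/mol at M06-2X/6-31G(d), 48.3 kcal/mol at PBE0-D3(BJ)/def2-TZVP, 50.0 kcal/mol at ωB97X-D/def2-SVP and 42.4 kcal/mol at ωB97M-V/def2-TZVP. What does each change amount to against the level that supplied the geometries? In electronic energy in the gas phase, the change from B3LYP-D3(BJ)/def2-SVP to M06-2X/6-31G(d)//B3LYP-D3(BJ)/def2-SVP moves the barrier, counted from the reactant at its lowest located minimum, by 0.7 kcal/mol: the two values count as about the same. Next, in electronic energy in the gas phase, the change from B3LYP-D3(BJ)/def2-SVP to PBE0-D3(BJ)/def2-TZVP//B3LYP-D3(BJ)/def2-SVP raises the barrier, counted from the reactant at its lowest located minimum, by 4.8 kcal/mol. Finally, in electronic energy in the gas phase, the change from B3LYP-D3(BJ)/def2-SVP to ωB97X-D/def2-SVP//B3LYP-D3(BJ)/def2-SVP raises the barrier, counted from the reactant at its lowest located minimum, by 6.5 kcal/mol.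

What is left at the end of the step? Two molecules remain, an imidoylketene and carbon monoxide. The calculation reports a reaction energy that comes to 29.3 kcal/mol between the separate, relaxed molecules of the two sides, in electronic energy at ωB97M-V/def2-TZVP//B3LYP-D3(BJ)/def2-SVP in the gas phase. The blind forecast of 10.0 kcal/mol for the reaction energy in electronic energy between the separate, relaxed molecules of the two sides at ωB97M-V/def2-TZVP//B3LYP-D3(BJ)/def2-SVP in the gas phase turned out 19.3 kcal/mol too low. The path has a reaction energy that comes to 27.3 kcal/mol between the minima at the two ends of the path, in electronic energy at ωB97M-V/def2-TZVP//B3LYP-D3(BJ)/def2-SVP in the gas phase. The geometry search has a reaction energy that comes to 33.9 kcal/mol between the minima at the two ends of the path, in electronic energy at B3LYP-D3(BJ)/def2-SVP in the gas phase.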